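`CC(=O)/[CH:4]=[N+:7](/C)[O-:9].COC(=O)CC[C:8]#[CH:6]>>COC(=O)CC[C:8]1=[CH:6][C@H:4](C(C)=O)[N:7](C)[O:9]1`

`CC(=O)/[CH:4]=[N+:7](/C)[O-:9].c1ccc(C[C:8]#[CH:6])nc1>>CC(=O)[C@H:4]1[N:7](C)[O:9][C:8](Cc2ccccn2)=[CH:6]1`

The pair shown is made of two reactions of a single class: each time, from left to right as drawn, a 1,3-dipolar cycloaddition of a nitrone to an alkyne.

Both members share one molecule on the left-hand side, the nitrone `CC(=O)/[CH:4]=[N+:7](/C)[O-:9]`. In it, C4 carries a hydrogen and an acetyl group and is double-bonded to N7. N7 has a formal positive charge and carries a methyl group and O9, which has a formal negative charge. The other molecule on the left-hand side is a terminal alkyne in both members: C6 carries a hydrogen and is triply bonded to C8, and C8 carries a methylene group. This alkyne is `COC(=O)CC[C:8]#[CH:6]` in the (methoxycarbonyl)methyl member and `c1ccc(C[C:8]#[CH:6])nc1` in the 2-pyridyl member. The right-hand side of each reaction is a single molecule, `COC(=O)CC[C:8]1=[CH:6][C@H:4](C(C)=O)[N:7](C)[O:9]1` for the (methoxycarbonyl)methyl member and `CC(=O)[C@H:4]1[N:7](C)[O:9][C:8](Cc2ccccn2)=[CH:6]1` for the 2-pyridyl member, with a five-membered ring of C4, N7, O9, C8 and C6. Two bonds form in both members, C4-C6 and O9-C8. C4-N7 drops to a single bond, C6-C8 drops to a double bond, and the formal charges on N7 and O9 are gone. The one group changed from one member to the other is the substituent on the methylene group attached to C8: a (methoxycarbonyl)methyl group in one member, a 2-pyridyl group in the other. It stands further off from the atoms whose bonds change, on neither of them and next to none, with the methylene group between it and C8 on both sides of each reaction.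

Reaction energies are ranked with their signs, the more negative being the lower, and not ranked at 1.0 kcal/mol or less apart; either member's reaction energy is a difference between the separate, relaxed molecules of the two sides: right-hand side less left-hand side; reactants and products keep the structures optimised at B3LYP-D3(BJ)/def2-SVP, at whichever level their energy is computed; gas phase and electronic energy are common to the four reaction energies.

The reaction energies at B3LYP-D3(BJ)/def2-SVP are -50.7 kcal/mol (the (methoxycarbonyl)methyl member) and -48.9 kcal/mol (the 2-pyridyl member); the (methoxycarbonyl)methyl member's reaction energy is the lower of the two, by 1.8 kcal/mol.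

For the reaction energy at B3LYP-D3(BJ)/def2-TZVP the calculation returns -42.5 kcal/mol for the (methoxycarbonyl)methyl member and -42.0 kcal/mol for the 2-pyridyl member; the two differ by 0.5 kcal/mol: too close to call.

The 2-pyridyl member's reaction energy less the (methoxycarbonyl)methyl member's equals the energy of an exchange on paper, in which the 2-pyridyl member's reaction runs forwards and the (methoxycarbonyl)methyl member's backwards.

Between B3LYP-D3(BJ)/def2-SVP and B3LYP-D3(BJ)/def2-TZVP the shifts in reaction energy are +8.2 kcal/mol for the (methoxycarbonyl)methyl member, +6.9 kcal/mol for the 2-pyridyl member; the difference reads +1.8 kcal/mol at B3LYP-D3(BJ)/def2-SVP and +0.5 kcal/mol at B3LYP-D3(BJ)/def2-TZVP and so changes by 1.3 kcal/mol.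

From 461 reactions of this class 482 pairs were formed and counted: signs aside, the median is 7.5 kcal/mol for a reaction energy's shift and 0.6 kcal/mol for a difference's change, and 1.1 kcal/mol bounds the change in eight pairs out of ten; ranking is possible at B3LYP-D3(BJ)/def2-SVP for 315 pairs: at B3LYP-D3(BJ)/def2-TZVP the ranking comes out the same in 285, opposite in none, too close to call in 30; this pair was itself counted for the class.

On a further pair from this class, the difference at B3LYP-D3(BJ)/def2-TZVP can be put equal to the one at B3LYP-D3(BJ)/def2-SVP, a rule that is off by 1.1 kcal/mol or less eight times out of ten; of the 315 ranked pairs the ranking survives in 285; single reaction energies are shifted at least twice as much, 7.5 kcal/mol against 0.6 kcal/mol in the median; the 1.1 kcal/mol reflects how the differences scatter, not how accurate either level is.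

The rule, applied to this pair, misses by 1.3 kcal/mol, outside the 1.1 kcal/mol allowed; the ranking that can be given at B3LYP-D3(BJ)/def2-SVP, with the (methoxycarbonyl)methyl member lower, is too close to call at B3LYP-D3(BJ)/def2-TZVP.

How often such an estimate holds was counted on some computed cases of the class; for further cases it may hold less often.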